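`C[C@:2]12[C@H]([N+](=O)[O-])[C@H](C3CC3)[C@H:5]([CH:6]=[N:9]1)[N:8]=[N:7]2`

Look at C2-N7 and N8-C5 in `C[C@:2]12[C@H]([N+](=O)[O-])[C@H](C3CC3)[C@H:5]([CH:6]=[N:9]1)[N:8]=[N:7]2>>C[C:2]1=[N:9][CH:6]=[CH:5][C@@H](C2CC2)[C@H]1[N+](=O)[O-].[N:8]#[N:7]`: which bonds have to be made and broken? The step drawn here, read from left to right, is a retro-Diels-Alder loss of dinitrogen from the bicyclic adduct of an azine and an alkene. Two bonds break, C2-N7 and N8-C5, and no pair of atoms that stands apart in the reactant is joined on the product side. What, then, is new? The new bonds are new orders between atoms already joined. C2-N9 rises to a double bond, and C5-C6 rises to a double bond. C6-N9 drops to a single bond. N7-N8 rises to a triple bond.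

What is the reactant? You have two bridgehead carbons, C2 and C5, linked by three bridges of two atoms each. One bridge is the doubly bonded pair N7 and N8, one is the doubly bonded pair C6 and N9, and one is a pair of saturated carbons. What sits at C2? A methyl group, along with N7, N9 and a ring carbon that carries a nitro group. At C5 you find one hydrogen, along with N8, C6 and a ring carbon that carries a cyclopropyl group. C6 bears one hydrogen, and N7, N8 and N9 bear no substituent.

And the products? One is dinitrogen, made of N7 and N8. The other is a single six-membered ring that holds one nitrogen atom. In that ring, N9 has C2 on one side and C6 on the other.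

The geometries come from B3LYP-D3(BJ)/def2-SVP and stay the same at both levels; reaction energies are differences between the separate, relaxed molecules of the two sides; all energies are electronic energies in the gas phase. From B3LYP/def2-SVP to B3LYP-D3(BJ)/def2-SVP this step's reaction energy goes from -39.3 kcal/mol to -32.9 kcal/mol; that is a shift of +6.4 kcal/mol. For this class (538 counted steps), the median shift is +5.4 kcal/mol and eight of ten fall between +4.8 kcal/mol and +5.9 kcal/mol; this step is among those counted and lies over that span. On a further step of the class, the estimate of the reaction energy at B3LYP-D3(BJ)/def2-SVP is the value at B3LYP/def2-SVP plus 5.4 kcal/mol, allowing 0.6 kcal/mol, that span's farthest reach from its median; the margin is on the shift between the two levels alone, not on how accurate either level is. Worked on this step, -39.3 kcal/mol plus 5.4 kcal/mol makes -33.9 kcal/mol; at B3LYP-D3(BJ)/def2-SVP the calculation gives -32.9 kcal/mol, 1.0 kcal/mol away, outside the margin.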